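`O=[S@@:9]1[CH2:4][CH:7]=[CH:2][C@H:5](Cc2ccccc2)[O:8]1`

Two bonds have to break in this step, C4-S9 and C5-O8, and the reaction as drawn is `O=[S@@:9]1[CH2:4][CH:7]=[CH:2][C@H:5](Cc2ccccc2)[O:8]1>>O=[S:9]=[O:8].c1ccc(C/[CH:5]=[CH:2]/[CH:7]=[CH2:4])cc1`. As drawn, from left to right, this step is a retro-hetero-Diels-Alder loss of sulfur dioxide from a sultine to a diene. On the left stands one molecule, `O=[S@@:9]1[CH2:4][CH:7]=[CH:2][C@H:5](Cc2ccccc2)[O:8]1`, with a ring of six atoms running S9, C4, C7, C2, C5, O8 and back to S9. S9 sits in the ring between C4 and O8 and carries one further oxygen outside the ring, joined by a double bond. C4 is a methylene carbon. C7 and C2 are the two carbons of the ring's double bond, each with one hydrogen. C5 carries one hydrogen and a benzyl group, and it is bonded to O8. S9 and C5 are both drawn as stereocentres. On the right stand two molecules: sulfur dioxide, `O=[S:9]=[O:8]`, and the diene `[CH2:4]=[CH:7]/[CH:2]=[CH:5]/Cc1ccccc1`. No new bond joins atoms that were apart on the left. What is new on the product side is double-bond order on existing links: C4-C7 rises to a double bond, C2-C5 rises to a double bond, and O8-S9 rises to a double bond, while C7-C2 drops to a single bond. In the diene, C4 is the methylene end and the C2-C5 double bond is drawn trans. By reaction energy is meant the difference between the separate, relaxed molecules of the two sides; the geometries come from B3LYP-D3(BJ)/def2-SVP and stay the same at both levels; the comparison is of electronic energies in the gas phase. From B3LYP/def2-SVP to B3LYP-D3(BJ)/def2-SVP this step's reaction energy goes from 8.7 kcal/mol to 17.0 kcal/mol; the shift is +8.3 kcal/mol. Within the class, over 326 counted steps, the median shift is +7.7 kcal/mol, with eight of ten between +6.0 kcal/mol and +8.9 kcal/mol; among those counted, this step lies inside that span. As to a further step of the class, the estimate of the reaction energy at B3LYP-D3(BJ)/def2-SVP is the value at B3LYP/def2-SVP plus 7.7 kcal/mol, with a margin of 1.7 kcal/mol, as far as that span reaches from the median; it is the shift's spread that the margin measures: how near either level comes to the true value is another matter. On this step: 8.7 kcal/mol plus 7.7 kcal/mol gives 16.4 kcal/mol, where B3LYP-D3(BJ)/def2-SVP gives 17.0 kcal/mol; the difference, 0.6 kcal/mol, is inside the margin. The def2-SVP basis is too small for the bonds of oxidised sulfur. This step's reaction energy is better taken from ωB97M-V/def2-TZVP, which on the same geometries gives +9.9 kcal/mol.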